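`C[C:6]1(C)[CH:9]=[C:5](c2ccc(F)cc2)[CH:8]=[CH:4][S:7]1`

Look first at the neighbours of sulfur. S7 is bonded to C4, a ring CH, and to C6, a saturated ring carbon that carries two methyl groups. C9 stands next to C6 and is double-bonded to C5, which carries the fluorophenyl group. C8 links C5 to C4 through a double bond to C4, and that closes a six-membered ring. The step to think through is `C[C:6]1(C)[CH:9]=[C:5](c2ccc(F)cc2)[CH:8]=[CH:4][S:7]1>>C[C:6](C)=[CH:9]/[C:5](c1ccc(F)cc1)=[CH:8]\[CH:4]=[S:7]`.

The step drawn here, read from left to right, is a six-electron ring opening of a 2H-thiopyran, in which the bond from sulfur to the saturated ring carbon breaks, to an open-chain thiocarbonyl compound with a cis middle double bond.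

S7-C6 breaks, and no other bond is lost or made outright. In the drawn product C6-C9, C5-C8 and S7-C4 are double bonds, while C9-C5 and C8-C4 are single.

The forecaster reasoned that a sulfur bond to a tertiary carbon should be weak. It expected the tertiary centre at C6 to bring the barrier down. The forecaster thought a thioaldehyde would be a poor trade for the S7-C6 sigma bond and the cyclic diene, because a carbon-sulfur pi bond should be weak. It expected the opening to cost energy for that reason. The forecaster reasoned that the two methyl groups on the new alkene and the conjugated aryl group should keep that cost in check.

The practical question is how high the climb is, and which number to quote for it. Here the level is ωB97M-V/def2-TZVP//B3LYP-D3(BJ)/def2-SVP in the gas phase, energies are told in electronic energy and a barrier is measured from the reactant at its lowest located minimum, save where something else is named. The calculation finds a barrier of 29.6 kcal/mol in electronic energy above the reactant at its lowest located minimum at ωB97M-V/def2-TZVP//B3LYP-D3(BJ)/def2-SVP in the gas phase for this ring opening. As for the climb itself, the blind forecast of 26.0 kcal/mol for the barrier in electronic energy above the reactant at its lowest located minimum at ωB97M-V/def2-TZVP//B3LYP-D3(BJ)/def2-SVP in the gas phase turned out 3.6 kcal/mol too low.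

Zero-point energy is the vibrational energy that a molecule keeps even at the bottom of its well. With that term in the count, the step shows a barrier of 28.3 kcal/mol in electronic energy with zero-point energy above the reactant at its lowest located minimum at ωB97M-V/def2-TZVP//B3LYP-D3(BJ)/def2-SVP in the gas phase. Enthalpy comes next, with a barrier of 28.3 kcal/mol in enthalpy above the reactant at its lowest located minimum at ωB97M-V/def2-TZVP//B3LYP-D3(BJ)/def2-SVP in the gas phase. Free energy brings a barrier of 28.1 kcal/mol in free energy (harmonic, 1 atm) above the reactant at its lowest located minimum at ωB97M-V/def2-TZVP//B3LYP-D3(BJ)/def2-SVP in the gas phase. Treating the low modes after Grimme gives a barrier of 28.1 kcal/mol in free energy (low modes after Grimme, 1 atm) above the reactant at its lowest located minimum at ωB97M-V/def2-TZVP//B3LYP-D3(BJ)/def2-SVP in the gas phase. A change of standard state gives a barrier of 28.1 kcal/mol in free energy (harmonic, 1 M) above the reactant at its lowest located minimum at ωB97M-V/def2-TZVP//B3LYP-D3(BJ)/def2-SVP in the gas phase. With the low modes handled the Grimme way as well, the step shows a barrier of 28.1 kcal/mol in free energy (low modes after Grimme, 1 M) above the reactant at its lowest located minimum at ωB97M-V/def2-TZVP//B3LYP-D3(BJ)/def2-SVP in the gas phase.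

There remains the question of where the count starts. It can also start at the minimum that the path itself reaches on the reactant side. Counted from there, the ring opening has a barrier of 29.5 kcal/mol in electronic energy above the minimum at the reactant end of the path at ωB97M-V/def2-TZVP//B3LYP-D3(BJ)/def2-SVP in the gas phase.

Now to where the step leads. The step has a 21.0 kcal/mol reaction energy in electronic energy between the reactant and the product, each at its lowest located minimum at ωB97M-V/def2-TZVP//B3LYP-D3(BJ)/def2-SVP in the gas phase. The blind forecast of 9.0 kcal/mol for the reaction energy in electronic energy between the reactant and the product, each at its lowest located minimum at ωB97M-V/def2-TZVP//B3LYP-D3(BJ)/def2-SVP in the gas phase turned out 12.0 kcal/mol too low. The path shows a 22.5 kcal/mol reaction energy in electronic energy between the minima at the two ends of the path at ωB97M-V/def2-TZVP//B3LYP-D3(BJ)/def2-SVP in the gas phase. The opening also has a 16.3 kcal/mol reaction energy in electronic energy between the minima at the two ends of the path at B3LYP-D3(BJ)/def2-SVP in the gas phase.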